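How high is the pass out of this four-membered ring? The step under scrutiny is `C[C:7]1(C)[O:5][CH:3]=[C:1]1c1cccc(C#N)c1>>C[C:7](C)=[C:1](c1cccc(C#N)c1)[CH:3]=[O:5]`.

The step drawn here, read from left to right, is a four-electron ring opening of a 2H-oxete.

Start with what the drawing can settle. The ring holds four atoms: C1, C3, O5 and C7. C7 carries two methyl groups. C1 carries a benzene ring with a cyano group in the meta position, and C3 carries one hydrogen. Both methyl groups and the aryl group thus stand directly on reacting atoms. Comparing the two sides, one bond has to break, O5-C7, and no new bond forms between atoms that were apart. The rest is a reshuffling inside the same chain of atoms. C1-C7 rises to a double bond, O5-C3 rises to a double bond, and C3-C1 drops to a single bond.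

The drawing leaves several things open. How stretched is the breaking bond at the saddle point? How far have the other ring bonds changed by then? Does charge gather on one end of the breaking bond? None of this can be read from the two structures, so each needs its own number.

Begin with the geometry: the optimised structures have O5-C7 measuring 1.50 Å at the reactant end of the path and O5-C7 measuring 2.09 Å at the transition state.

A length alone does not say how much of a bond is left, and for that a definition is needed. Bond orders are Wiberg bond orders in the IAO basis and charges are IAO charges, at B3LYP-D3(BJ)/def2-SVP.

The saddle point has O5-C7 with a bond order of 0.40 at the transition state. O5-C7 has covered 59% of the way to its product bond order. What about the ring bonds that survive the step? The same structure has O5-C3 with a bond order of 1.44, C1-C7 with a bond order of 1.14 and C3-C1 with a bond order of 1.41.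

Now the charge on the oxygen end of the breaking bond: the calculation has -0.36 e on O5 at the reactant end of the path and -0.45 e on O5 at the transition state. At the carbon end stand 0.26 e on C7 at the reactant end of the path and 0.27 e on C7 at the transition state.

Where on the way between the two ends does this structure stand? The transition state is central. Is there any halt along the route? The path runs in one stage.

Only now can the opening question be taken up, and its answer needs a convention. Energies are given in electronic energy at ωB97M-V/def2-TZVP//B3LYP-D3(BJ)/def2-SVP in the gas phase, unless something else is named, and a barrier is counted from the minimum at the reactant end of the path. The ring opening then has a barrier of 27.8 kcal/mol at ωB97M-V/def2-TZVP//B3LYP-D3(BJ)/def2-SVP in the gas phase, in electronic energy, above the minimum at the reactant end of the path.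

Does a surrounding continuum alter that picture? The barrier, counted from the reactant at its lowest located minimum, falls by 1.9 kcal/mol on the way from the gas phase into the SMD (solvation model based on density) continuum model of acetonitrile, at B3LYP-D3(BJ)/def2-SVP, in electronic energy.

One question remains: where does the step end? The path closes with a -16.1 kcal/mol reaction energy at ωB97M-V/def2-TZVP//B3LYP-D3(BJ)/def2-SVP in the gas phase, in electronic energy, between the minima at the two ends of the path.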